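I start with the groups next to the metal, and I want the whole step in view, a ruthenium hydride complex and a ketone: `Cc1ccc([C:7](CSc2nc3c(c(=O)[nH:2]2)CCC3)=[O:4])cc1.[RuH:1]<-1<-2<-3<-4<-56(<-[c]7(C)[cH]5[c]4([cH]1[c]2([cH]37)C)C)<-[NH:5](C)CC[O:3]6>>Cc1ccc([C@H:7](CSc2nc3c(c(=O)[nH:2]2)CCC3)[OH:4])cc1.[Ru:1]1<-2<-3<-4<-5<-6([O:3]CC[N:5]1C)<-[cH]1[c]2(C)[cH]3[c]4([cH]6[c]15C)C`. The ligands on Ru1 at the start include mesitylene and an amino alkoxide. Ru1 also carries the hydride H1. N5 carries H5 and a methyl group, and an ethylene bridge joins N5 to O3, which closes a chelate ring on Ru1. OrbMol v2 (a neural network potential) produced both geometries and energies. Now the partner. C7 is the ketone carbon: it holds O4, a tolyl ring and a methylene group, and that methylene ends in a thioether to a fused pyrimidinone. H2 sits on a nitrogen of the pyrimidinone. I ask which atoms move. In kind, the step is a transfer of two hydrogens, one from ruthenium and one from nitrogen, to a carbonyl group. By the drawing, C7-H1 and O4-H5 form, and Ru1-H1 and N5-H5 break. The end form holds an alcohol at C7, and Ru1 keeps N5, O3 and the ring ligand.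

The drawing leaves me with questions. Do the partners stay in one complex at the ends? Where does the tolyl ring sit against the ring ligand? Do the hydrogens cross in a single passage, or does an ion pair interrupt the way? Does H2 reach O3 along the path? I take them in turn. At the start and at the end the two molecules lie together as one complex. In the arrangement computed, the aromatic ring on C7 faces the ring ligand of Ru1. The path runs through to the alcohol, and it is less sure that no ion pair, with the hydride alone moved, lies on the way behind a saddle point of its own.

Then the geometry. No bond lengths are given for the start and the end, as too few were checked. I read the moving hydrogens first. At the transition state Ru1-H1 stands at 1.84 Å, and C7-H1 is 1.33 Å at the saddle point. N5-H5 stands at 1.06 Å at the saddle point, and O4-H5 is 1.60 Å at the saddle. Next comes the frame around them. At the saddle point O4-C7 stands at 1.29 Å, and at the saddle point Ru1-N5 is 2.14 Å. I check the lines of transfer. The angle Ru1-H1-C7 is 148° in the transition state, and the angle N5-H5-O4 is 165° at the saddle point. Last I look at a contact between the partners. The distance H2···O3 comes to 1.7 Å in the transition structure, against 1.6 Å in the first minimum and 1.8 Å in the second minimum.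

Now the energies. OrbMol v2 approximates ωB97M-V/def2-TZVPD, and a small network taught at that level on like steps corrected the electronic energies. Zero-point energy is not part of the electronic energies, and a hydrogen moves in this step. Gas-phase electronic energy is meant, counted from the starting form. The step asks for a 17.1 kcal/mol barrier. One arrangement and conformer of the partners was followed, and a lower one may exist. Counted from the start, the final form is 7.2 kcal/mol higher. That leaves 9.9 kcal/mol for the reverse step.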